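`N#[C:8][C@H:7](O)[C@@H:2](N)[C:4](=O)O`

The ring of four reacting atoms at the saddle point, C2, C4, C8 and C7, belongs to the step `N#[C:8][C@H:7](O)[C@@H:2](N)[C:4](=O)O>>N/[CH:2]=[CH:7]/O.N#[C:8][C:4](=O)O`. The class of this step gathers steps that start from one molecule, drawn from two public data sets and recomputed at one level, in each of which, as here, a carbon-carbon bond forms, two carbon-carbon bonds break and a carbon-carbon single bond becomes a double bond. The sorting looks at the changing bonds and at which of them share an atom, at nothing beyond in the molecule; the members hold up to 10 non-hydrogen atoms.

The reactant `N#[C:8][C@H:7](O)[C@@H:2](N)[C:4](=O)O` is an open-chain amino acid with two adjacent stereocentres, C2 and C7, joined by a single bond. C2 carries the amino group, one hydrogen and the carboxyl carbon C4. C7 carries the hydroxyl group, one hydrogen and the cyano carbon C8, which has its triple bond to nitrogen. C4 has a carbonyl oxygen and a hydroxyl oxygen. In this one step, C2-C4 breaks and C7-C8 breaks, C4-C8 forms, and C7-C2 rises to a double bond. One molecule gives two. In `N/[CH:2]=[CH:7]/O`, the new double bond joins C2, now bearing the amino group and one hydrogen, to C7, now bearing the hydroxyl group and one hydrogen; the amino and hydroxyl groups are drawn trans across it, and neither carbon is a stereocentre any longer. In `N#[C:8][C:4](=O)O`, the new bond attaches the cyano carbon C8 directly to the carboxyl carbon C4.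

Measured from the minimum at the reactant end of the path, the two barriers share one level, B3LYP-D3(BJ)/def2-SVP, which also gave geometries and harmonic frequencies; the gas counts as ideal, 1 atm, 298.15 K; in this class one molecule passes through the saddle point. A Gibbs free energy of activation adds to the electronic barrier the changes in zero-point energy, thermal enthalpy and, times minus the temperature, entropy. This step's barrier: 75.9 kcal/mol in electronic energy, 73.4 kcal/mol in free energy; the correction is -2.5 kcal/mol. The class is counted over 406 steps: their median correction is -2.1 kcal/mol, and four in five of them fall between -3.5 kcal/mol and -1.0 kcal/mol; the step told here lies inside that range. With only the electronic barrier of a further step in hand: take off 2.1 kcal/mol, keep 1.4 kcal/mol as margin; at least four of five counted steps lay inside. Tried on this step: 75.9 kcal/mol with 2.1 kcal/mol taken off comes to 73.8 kcal/mol; the calculation gives 73.4 kcal/mol: 0.4 kcal/mol off, inside the margin.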